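`CC(=O)[C:5]#[N+:3][S-:1].C1CC[C:4](=[O:7])C1`

Start with the groups on the reacting atoms, as drawn: an acetyl group sits on C5, two ring methylene groups sit on C4, and the whole reaction reads `CC(=O)[C:5]#[N+:3][S-:1].C1CC[C:4](=[O:7])C1>>CC(=O)[C:5]1=[N:3][S:1][O:7][C:4]12CCCC2`. The step drawn here, read from left to right, is a 1,3-dipolar cycloaddition of a nitrile sulfide to a carbonyl group. This way round is one of two ways in which these two partners could add; calculation alone does not settle which way such partners take in an experiment. What are the two molecules? The left one is a nitrile sulfide, a chain of C5, N3 and S1 with a triple bond between C5 and N3, a formal positive charge on N3 and a formal negative charge on S1. The right one is cyclopentanone, and its carbonyl group is made up of C4 and O7. Which bonds must form? There are two: C5-C4 forms between the two carbons, and S1-O7 forms between sulfur and oxygen. What happens to the multiple bonds? C4-O7 drops to a single bond, and C5-N3, triple on the left, is a double bond on the right. Neither N3 nor S1 bears a formal charge in the product. There, S1 has two neighbours, N3 and O7. C5, N3, S1, O7 and C4 make up a new five-membered ring, and C4 is also still a member of the carbocycle, so it is the spiro atom shared by both rings. The structures are the gas-phase ones throughout, and a solvent model is laid on them in single-point calculations; the zero of every barrier is the separated molecules; barriers are told in electronic energy, at B3LYP-D3(BJ)/def2-SVP. In the gas phase this step's barrier is 16.8 kcal/mol; in a conductor-like polarizable continuum model of acetonitrile it is 20.3 kcal/mol; the shift with the change of medium is +3.5 kcal/mol. With 49 steps of this class counted, a median shift of +3.8 kcal/mol is found, and a span of +2.1 kcal/mol to +5.4 kcal/mol for eight of ten; this step is not one of the counted; it lies within that span; most steps with a note of their own were left out of such counts, and so was this one. Where a further step of this class comes in, the estimate of the barrier in the conductor-like model of acetonitrile is the value in the gas phase plus 3.8 kcal/mol; the margin that goes with the estimate is 1.7 kcal/mol, the farthest that the span runs from its median; the margin is as wide as the shift scatters in the class and says nothing of a model's accuracy. For the step at hand, 16.8 kcal/mol plus 3.8 kcal/mol gives 20.6 kcal/mol, and the calculation in the conductor-like model of acetonitrile has 20.3 kcal/mol, so that 0.3 kcal/mol lies between the two, inside the margin; had nothing been added, 3.5 kcal/mol would lie between the two.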